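The step as drawn is `[BH3-:9][NH3+:8].C[Si](C)(C)C[C:3](C)=[O:5]>>[BH2:9][NH2:8].C[Si](C)(C)C[C@@H:3](C)[OH:5]`. Two molecules stand on the left. In the amine borane `[BH3-:9][NH3+:8]`, B9 and N8 are joined by a single bond; B9 bears three hydrogens and a formal negative charge, and N8 bears three hydrogens and a formal positive charge. Two of these hydrogens are named here after the atoms they start on: H9 on B9 and H8 on N8. The other partner, `C[Si](C)(C)C[C:3](C)=[O:5]`, is a ketone. Its carbonyl carbon C3 is double-bonded to O5 and also bears a methyl group and a methylene group. That methylene group carries a trimethylsilyl group, so silicon stands one atom away from C3. O5 bears no hydrogen. As drawn, from left to right, this step is a transfer of two hydrogens from an amine borane to a carbonyl group. Two bonds break and two bonds form. On the amine borane, H8-N8 breaks and B9-H9 breaks. On the ketone, H9-C3 forms, linking the hydrogen taken from boron to the carbonyl carbon, and H8-O5 forms, linking the hydrogen taken from nitrogen to the oxygen. C3-O5 drops to a single bond. The bonds to silicon and those of the methyl and methylene groups stay as drawn on the left. The two drawn sides say nothing on the timing of these changes. The right side holds the alcohol `C[Si](C)(C)C[C@@H:3](C)[OH:5]`, in which C3 is a stereocentre carrying the new hydrogen and O5 a hydroxyl hydrogen, and `[BH2:9][NH2:8]`, in which B9 and N8 each bear two hydrogens and neither carries a formal charge. Counted from the separated molecules: electronic energies, gas phase, geometries from B3LYP-D3(BJ)/def2-SVP throughout. The barrier of this step: 9.1 kcal/mol at B3LYP/def2-SVP; 2.6 kcal/mol at B3LYP-D3(BJ)/def2-SVP; the move, -6.5 kcal/mol. Over 34 steps of the class, computed alike, that change has a median of -5.5 kcal/mol; its middle eight tenths run from -6.5 kcal/mol to -4.8 kcal/mol: this step lies at the lower edge of that span. The barrier at B3LYP/def2-SVP with the class's median added came within 1.0 kcal/mol of the barrier at B3LYP-D3(BJ)/def2-SVP in eight of ten or more of these steps: allow for as much on a next step of the class. This step's own sum, 3.6 kcal/mol, misses its barrier at B3LYP-D3(BJ)/def2-SVP by 1.0 kcal/mol: within the allowance.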